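How high is the barrier when this ruthenium hydride meets this ketone? A sound answer starts from the drawing: `COc1ccc([C:5](CSC(=S)N2CCOCC2)=[O:6])cc1.[RuH2:1]<-1<-2(<-[C-]#[O+])<-[NH:3](CC[P]2(C)C)CC[P]1(C)C>>COc1ccc([C@@H:5](CSC(=S)N2CCOCC2)[O-:6])cc1.[RuH+:1]<-1<-2(<-[P](C)(C)CC[NH:3]2CC[P]1(C)C)<-[C-]#[O+]`

The step is a hydride transfer from ruthenium to a carbonyl carbon, which gives an ion pair. As the drawing has it, C5-H1 forms, and Ru1-H1 breaks. The neural network potential OrbMol v2 yielded the energies and structures. At the start Ru1 holds carbon monoxide and an amine pincer with two dimethylphosphino arms. Ru1 also holds H1 and one further hydride, and H3 sits on N3. In the ketone, C5 carries O6, a para-methoxyphenyl ring and a methylene that ends in a morpholine dithiocarbamate. The two molecules form one complex at the start. The step ends at an ion pair, in which O6 is held by H3 on N3. It is not drawn, but at the end H1 is still held by Ru1 as well.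

The forecaster saw the structures, the type of step, the method and a remark on the start, but no number. The forecaster reasoned that the hydride opposite H1 pushed H1 off the metal, and that the phosphine arms and the amine made up for what the carbon monoxide withdrew, which left a strong hydride donor. It expected H3 to hydrogen bond to O6 as the carbonyl approached, holding the developing alkoxide against the developing cation and keeping the charge separation affordable in the gas phase. With no proton moving, it pictured the saddle point as a simple outer-sphere hydride shift. The forecaster judged the ketone ordinary, perhaps slightly activated, as the inductive pull of the sulfur-bearing methylene partly offset the donation from the para methoxy group. It reasoned that a very strong donor meeting a fair acceptor with hydrogen bond help pointed to a modest barrier, although the cost of separating charge from a hydrogen-bonded starting minimum still left a real climb. Taking the ion pair to lie uphill, it expected a somewhat late saddle point with loose bonds to the moving hydride.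

The calculation now answers the question. OrbMol v2 imitates ωB97M-V/def2-TZVPD; a small network taught at that level on like steps corrected the electronic energies. The electronic energies hold no zero-point energy, while a hydrogen moves in this step. Numbers mean gas-phase electronic energy, counted from the starting minimum. The step climbs over a barrier of 4.6 kcal/mol. Just one starting conformer and arrangement of the partners was followed. On the barrier the forecaster gave 11.0 kcal/mol, which is 6.4 kcal/mol too high. The end minus the start comes to -0.8 kcal/mol, and the two count as level.

Turn next to the hydrogen in transit. Ru1-H1 reads 1.75 Å at the top of the barrier. The guess for Ru1-H1 in the transition structure, 1.83 Å, was 0.08 Å too long. C5-H1 is 1.68 Å at the top of the barrier. For C5-H1 at the saddle the forecast came to 1.60 Å, 0.08 Å too short. At the top of the barrier the angle Ru1-H1-C5 comes to 145°. The pincer meets the ketone oxygen as well. At the top of the barrier O6···H3 measures 1.79 Å. The angle N3-H3-O6 is 162° at the top of the barrier. N3-H3 stands at 1.03 Å at the top of the barrier. O6-C5 is 1.24 Å at the top of the barrier. Ru1-N3 measures 2.19 Å at the top of the barrier. No bond lengths are given for the start and the end, as too few were checked. The earlier and later steps of the cycle were left out.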